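`O=S(=O)(c1ccccc1)[N:3]=[N+:7]=[N-:8].FC(F)(F)[C:4]#[CH:5]>>O=S(=O)(c1ccccc1)[n:3]1[n:7][n:8][c:4](C(F)(F)F)[cH:5]1`

`C=CC[N:3]=[N+:7]=[N-:8].FC(F)(F)[C:4]#[CH:5]>>C=CC[n:3]1[n:7][n:8][c:4](C(F)(F)F)[cH:5]1`

The pair shown is made of two reactions of a single class: each time, from left to right as drawn, a 1,3-dipolar cycloaddition of an azide to an alkyne.

The phenylsulfonyl member and the allyl member share one molecule on the left-hand side, a terminal alkyne in which C5 carries hydrogen and C4 carries a trifluoromethyl group. Its partner in each case is an organic azide, a chain of the three nitrogens N3, N7 and N8, with a positive formal charge drawn on N7 and a negative one on N8. The right-hand side of each member is a single molecule with a five-membered ring of three nitrogens and two carbons. The ring runs N3, N7, N8, C4, C5 and back to N3. Two bonds are new in both members: N3-C5 and N8-C4. No atom has lost a neighbour, so no bond is drawn as broken outright. The triple bond between C4 and C5 is gone, and those two atoms are ring neighbours; the formal charges on N7 and N8 are gone as well.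

The one group that changes is the substituent on N3. In the phenylsulfonyl member it is attached through sulfur, which bears two oxygens and the phenyl ring. In the allyl member it is attached through its methylene carbon, with the carbon-carbon double bond beyond that carbon. On the left-hand side this group sits directly on N3, an atom whose bonds change, and N8, the other azide end, lies two bonds from N3. On the right-hand side the group stands on the same atom, now a ring nitrogen bonded to C5 and N7.

Structures are not part of the comparison: reactants and products are those optimised at B3LYP-D3(BJ)/def2-SVP for both levels; the reaction energies compared are electronic ones, for the gas phase; lower means further towards the negative; at 1.0 kcal/mol or less apart, two reaction energies are too close to call; a reaction energy is, for both members, the difference between the separate, relaxed molecules of the two sides, left-hand side subtracted from right-hand side.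

At B3LYP-D3(BJ)/def2-SVP the phenylsulfonyl member shows a reaction energy of -71.9 kcal/mol, the allyl member one of -80.6 kcal/mol; the allyl member's reaction energy is the lower of the two, by 8.7 kcal/mol.

The reaction energies at B3LYP-D3(BJ)/def2-TZVP are -62.6 kcal/mol (the phenylsulfonyl member) and -72.4 kcal/mol (the allyl member): a difference of 9.8 kcal/mol, and the allyl member lies lower.

Run the allyl member's reaction forwards and the phenylsulfonyl member's backwards, on paper: the energy of that exchange is the allyl member's reaction energy less the phenylsulfonyl member's.

As the level changes, the phenylsulfonyl member's reaction energy shifts by +9.3 kcal/mol, the allyl member's by +8.2 kcal/mol; the difference reads -8.7 kcal/mol at B3LYP-D3(BJ)/def2-SVP and -9.8 kcal/mol at B3LYP-D3(BJ)/def2-TZVP and so changes by 1.1 kcal/mol.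

In this class, where 697 pairs of 504 reactions are counted, the median sizes are 8.3 kcal/mol for the shift of a reaction energy and 0.5 kcal/mol for the change of a difference; in eight pairs out of ten the change stays at 0.9 kcal/mol or less; of 438 pairs with a lower member at B3LYP-D3(BJ)/def2-SVP, that member is still the lower at B3LYP-D3(BJ)/def2-TZVP in 390, the other one in none, and the call is too close in 48; this pair was itself counted for the class.

Given a further pair from this class, take the difference as it stands at B3LYP-D3(BJ)/def2-SVP and use that value at B3LYP-D3(BJ)/def2-TZVP: eight pairs out of ten stay within 0.9 kcal/mol; the ranking is kept in 390 of 438 ranked pairs; single reaction energies are shifted at least twice as much, 8.3 kcal/mol against 0.5 kcal/mol in the median; the accuracy of either level is not what these counts test.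

Carried over unchanged, this pair's difference would be off by 1.1 kcal/mol, outside the 0.9 kcal/mol allowed; at B3LYP-D3(BJ)/def2-SVP as at B3LYP-D3(BJ)/def2-TZVP, the lower reaction energy belongs to the allyl member.

How often such an estimate holds was counted on some computed cases of the class; for further cases it may hold less often.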